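Which bonds change in the step `CC[S+:6]([CH2:8][CH3:7])[CH-:5]c1cccc([N+](=O)[O-])c1>>[CH2:7]=[CH2:8].CC[S:6][CH2:5]c1cccc([N+](=O)[O-])c1`, and what stands on each of its two sides?

H7-C5 has to form, while H7-C7 and C8-S6 have to break.

As drawn, from left to right, this step is an alpha',beta elimination of a free sulfonium ylide over five centres, the ylide carbon taking the beta hydrogen, giving an alkene and a sulfide.

On the left stands one molecule, the ylide `CC[S+:6]([CH-:5]c1cccc([N+](=O)[O-])c1)[CH2:8][CH3:7]`. Its sulfur, S6, bears a formal positive charge and three carbon substituents: an ethyl group that carries no label, another ethyl group attached through C8, and C5. The ethyl group on C8 ends in C7, a methyl carbon that holds H7 and two further hydrogens. C5 bears the formal negative charge, one hydrogen and a benzene ring, and that ring has a nitro group in the meta position relative to C5.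

On the right stand two molecules. One is ethene, `[CH2:7]=[CH2:8]`, made of C7 and C8, each now a methylene end with two hydrogens. C7-C8 rises to a double bond. The other is the neutral sulfide `CC[S:6][CH2:5]c1cccc([N+](=O)[O-])c1`. In it S6 has two carbon substituents, the unlabelled ethyl group and C5, and it has lost its formal charge. C5, likewise uncharged, is now a benzylic methylene carbon with two hydrogens, one of them H7, which passes from C7 to C5.

Electronic energies in the gas phase are used throughout; reaction energies are differences between the separate, relaxed molecules of the two sides; the geometries come from B3LYP-D3(BJ)/def2-SVP and stay the same at both levels.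

This step's reaction energy is -17.6 kcal/mol at B3LYP-D3(BJ)/def2-SVP and -16.8 kcal/mol at B3LYP-D3(BJ)/def2-TZVP: a shift of +0.8 kcal/mol.

Within the class, over 62 counted steps, shifts run from +0.6 kcal/mol to +2.6 kcal/mol in eight cases of ten, with a median of +1.6 kcal/mol; this step is not among those counted; it lies inside that span.

For a further step in this class, add 1.6 kcal/mol to the value at B3LYP-D3(BJ)/def2-SVP, and the result estimates that step's reaction energy at B3LYP-D3(BJ)/def2-TZVP; 1.0 kcal/mol is the margin, that span's farthest reach from its median; that margin is on the change of level alone; the margin, 1.0 kcal/mol, is more than half of the median's 1.6 kcal/mol: the rule tells which way the reaction energy shifts rather than by how much.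

Worked on this step, -17.6 kcal/mol plus 1.6 kcal/mol makes -16.0 kcal/mol; the value computed at B3LYP-D3(BJ)/def2-TZVP is -16.8 kcal/mol; the difference, 0.8 kcal/mol, is inside the margin; taken over unchanged, the value at B3LYP-D3(BJ)/def2-SVP would lie just as far, 0.8 kcal/mol, from the one at B3LYP-D3(BJ)/def2-TZVP.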